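`[H]/N=[CH:2]\[C:7](=N/[H])[C:9](=[O:1])[NH:8]C`

Three bonds carry the step as drawn: N8-C2 forms, while C7-C2 breaks and N8-C9 breaks. In the reactant `[H]/N=[CH:2]\[C:7](=N/[H])[C:9](=[O:1])[NH:8]C`, C7 stands between the imine carbon C2 and the amide carbon C9, and C9 bears both O1 and the methylamino nitrogen N8. The nitrogen is therefore handed from C9 to C2, and the C7 and C9 unit in the middle leaves as a separate molecule. The products are `[H]/N=[CH:2]\[NH:8]C`, in which N8 is bonded to C2, and `N=[C:7]=[C:9]=[O:1]`, in which C9-C7 rises to a double bond. At the saddle point, four of the five labelled atoms, N8, C2, C7 and C9, form a ring; O1 lies outside it.

The structures say which bonds change; they leave the cost open. How high is the barrier for exchanging these bonds in a single step, and how far does that number depend on the level at which it is evaluated? The saddle point and the minima on both sides were optimised once, and every other level is a single point on those geometries. On conventions, barriers are counted from the minimum at the reactant end of the path; unless something else is named they are given in electronic energy, in the gas phase, at B3LYP-D3(BJ)/def2-SVP.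

For the step at the level of the geometries, the calculation gives a barrier of 82.8 kcal/mol in electronic energy above the minimum at the reactant end of the path at B3LYP-D3(BJ)/def2-SVP in the gas phase. The products lie at a 56.6 kcal/mol reaction energy in electronic energy between the minima at the two ends of the path at B3LYP-D3(BJ)/def2-SVP in the gas phase.

What does the dispersion term contribute? Its removal leaves a barrier of 83.1 kcal/mol in electronic energy above the minimum at the reactant end of the path at B3LYP/def2-SVP//B3LYP-D3(BJ)/def2-SVP in the gas phase, and at B3LYP-D3(BJ)/def2-SVP, in electronic energy, the D3(BJ) dispersion term moves the barrier, counted from the minimum at the reactant end of the path, by 0.2 kcal/mol, which counts as about the same. The accompanying value for the products is a 56.2 kcal/mol reaction energy in electronic energy between the minima at the two ends of the path at B3LYP/def2-SVP//B3LYP-D3(BJ)/def2-SVP in the gas phase.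

The remaining level differs in both its functional and its basis set. Here the computed result is a barrier of 84.0 kcal/mol in electronic energy above the minimum at the reactant end of the path at M06-2X/def2-TZVP//B3LYP-D3(BJ)/def2-SVP in the gas phase, beside a 58.0 kcal/mol reaction energy in electronic energy between the minima at the two ends of the path at M06-2X/def2-TZVP//B3LYP-D3(BJ)/def2-SVP in the gas phase. As for the shift, set against B3LYP-D3(BJ)/def2-SVP, M06-2X/def2-TZVP//B3LYP-D3(BJ)/def2-SVP raises the barrier, counted from the minimum at the reactant end of the path, by 1.1 kcal/mol, both in electronic energy in the gas phase.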